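`Brc1ccc([C@@H:4]2[CH:9]=[CH:7][S:1]2)cc1>>Brc1ccc(/[CH:4]=[CH:9]/[CH:7]=[S:1])cc1`

`CC(C)O[C@H:4]1[CH:9]=[CH:7][S:1]1>>CC(C)O/[CH:4]=[CH:9]/[CH:7]=[S:1]`

Each of the two reactions drawn here, read from left to right, is a four-electron ring opening of a 2H-thiete.

Same in both: the ring and the reacting atoms. Each reactant is a four-membered ring of one sulfur and three carbons, with one carbon-carbon double bond inside it. Going round the ring with the labels: S1 is bonded to C4 and to C7, C7 is double-bonded to C9, and C9 is bonded to C4. C4 is the saturated ring carbon and carries one hydrogen. The drawn change is one broken bond: S1-C4 breaks, and the ring opens to a chain. No new bond forms between atoms that were apart. On the product side, S1-C7 rises to a double bond, C9-C4 rises to a double bond, and C7-C9 drops to a single bond.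

The one group that changes is on C4. In the 4-bromophenyl member, C4 carries a benzene ring through a ring carbon, with bromine opposite that point of attachment. In the isopropoxy member, C4 carries an isopropoxy group through its oxygen. Either way, the group sits directly on an atom of the breaking bond. Each product is an open-chain unsaturated thioaldehyde: S1 and C7 form the thiocarbonyl end, the group stays on C4 at the other end, and the C4-C9 double bond is drawn trans.

No structure is optimised anew in the solvent model: the geometries are the gas-phase ones; both members' barriers are counted from the reactant at its lowest located minimum; a gap is called only where it is larger than 1.0 kcal/mol; the numbers compared are electronic energies at B3LYP-D3(BJ)/def2-SVP.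

The barriers in the gas phase are 14.5 kcal/mol for the 4-bromophenyl member and 6.6 kcal/mol for the isopropoxy member; between the two lies a gap of 7.9 kcal/mol, the isopropoxy member being the lower.

The 4-bromophenyl member's barrier stands at 13.0 kcal/mol and the isopropoxy member's at 4.3 kcal/mol in a conductor-like polarizable continuum model of acetonitrile; the isopropoxy member's is the lower by 8.7 kcal/mol.

The barriers move by -1.5 kcal/mol for the 4-bromophenyl member and by -2.3 kcal/mol for the isopropoxy member between the gas phase and the conductor-like model of acetonitrile; the gap, the isopropoxy member's barrier less the 4-bromophenyl member's, goes from -7.9 kcal/mol to -8.7 kcal/mol: a move of 0.8 kcal/mol.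

Taking the counted pairs of the class together, 114 pairs of 91 reactions, barriers move by 1.2 kcal/mol in the median, gaps by 0.4 kcal/mol, each taken without its sign; in eight of ten pairs the gap moves by 0.9 kcal/mol at most; the order that is called in the gas phase, in 72 pairs, stands in the conductor-like model of acetonitrile in 67, is turned round in none and is too close to call in 5; this pair is one of those counted.

When a further pair of the class is taken up, the gap in the conductor-like model of acetonitrile is usually found within 0.9 kcal/mol of the gap in the gas phase; a single barrier is another matter: its median move, 1.2 kcal/mol, is at least twice the gap's, 0.4 kcal/mol; these numbers are on the change of medium alone, not on how true the continuum model is.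

This pair's own move of the gap, 0.8 kcal/mol, lies within the 0.9 kcal/mol that covers eight cases of ten; the pair's order holds: the isopropoxy member has the lower barrier in the gas phase and in the conductor-like model of acetonitrile.

How often such an estimate holds was counted on some computed cases of the class; for further cases it may hold less often.

On the same geometries the more reliable ωB97M-V/def2-TZVP gives gas-phase barriers of 22.3 kcal/mol for the 4-bromophenyl member and 11.9 kcal/mol for the isopropoxy member.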